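`Fc1cccc([C@@H:3]2[CH:4]=[CH:8][O:7]2)c1>>Fc1cccc(/[CH:3]=[CH:4]\[CH:8]=[O:7])c1`

`C[Si](C)(C)[C@H:3]1[CH:4]=[CH:8][O:7]1>>C[Si](C)(C)/[CH:3]=[CH:4]\[CH:8]=[O:7]`

As drawn, from left to right, either reaction is a four-electron ring opening of a 2H-oxete.

The single change between the two structures is the group on C3. In the 3-fluorophenyl member, C3 is bonded to a carbon of a benzene ring that carries fluorine meta to that carbon; in the trimethylsilyl member, C3 is bonded to a silicon atom bearing three methyl groups.

Each reactant is a four-membered ring of three carbons and one oxygen, with one carbon-carbon double bond. The ring atoms are the same in both members: C3 is a saturated carbon carrying one hydrogen and the varied group, C4 and C8 share the double bond, and O7 bridges C8 and C3.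

One bond breaks, O7-C3, and no bond forms between atoms that were apart. In the same step C8-C4 drops to a single bond, C4-C3 rises to a double bond and O7-C8 rises to a double bond. The varied group thus stands directly on C3, an end of the bond that breaks.

The products are open-chain unsaturated aldehydes. C8 is the aldehyde carbon, C3 bears the varied group at the other end of the three-carbon chain, and that group and C8 are drawn cis across the C4-C3 double bond.

Both levels use one set of geometries, optimised at B3LYP-D3(BJ)/def2-SVP; two barriers that lie 1.0 kcal/mol or less apart count as too close to call; for either member a barrier is the height above the reactant at its lowest located minimum; electronic energy and the gas phase apply to every barrier here.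

At B3LYP-D3(BJ)/def2-SVP the calculation gives 24.3 kcal/mol for the 3-fluorophenyl member and 23.8 kcal/mol for the trimethylsilyl member; with 0.5 kcal/mol between the two, the barriers are too close to call.

The 3-fluorophenyl member comes to a barrier of 29.5 kcal/mol at ωB97M-V/def2-TZVP, the trimethylsilyl member to one of 26.6 kcal/mol; the gap is 2.9 kcal/mol, and the lower barrier is the trimethylsilyl member's.

From B3LYP-D3(BJ)/def2-SVP to ωB97M-V/def2-TZVP the 3-fluorophenyl member's barrier moves by +5.2 kcal/mol and the trimethylsilyl member's by +2.8 kcal/mol; with its sign, as the trimethylsilyl member's barrier less the 3-fluorophenyl member's, the gap reads -0.5 kcal/mol and then -2.9 kcal/mol: a move of 2.4 kcal/mol.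

Taking the counted pairs of the class together, 368 pairs of 264 reactions, by size, the median move is 3.5 kcal/mol for a barrier and 0.3 kcal/mol for a gap, and eight gaps of ten move by 1.5 kcal/mol or less; the order that is called at B3LYP-D3(BJ)/def2-SVP, in 296 pairs, stands at ωB97M-V/def2-TZVP in 279, is turned round in none and is too close to call in 17; this pair is among those counted.

With a further pair of the class in view, the gap at B3LYP-D3(BJ)/def2-SVP stands for the gap at ωB97M-V/def2-TZVP, give or take 1.5 kcal/mol in eight cases of ten; a barrier by itself moves by 3.5 kcal/mol in the median, at least twice as far as a gap (0.3 kcal/mol); how true either level is lies outside these numbers.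

Here the gap moves by 2.4 kcal/mol, which is beyond the allowance of 1.5 kcal/mol; at B3LYP-D3(BJ)/def2-SVP the two are too close to call; at ωB97M-V/def2-TZVP the trimethylsilyl member has the lower barrier.

How often such an estimate holds was counted on some computed cases of the class; for further cases it may hold less often.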